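Read from the drawn structures, the case brings together `N#CC#[N+][O-]`, a linear chain that ends in a formally negative oxygen, and `O=C1C=CC(=O)C(F)=C1`, a six-membered ring with two carbonyl groups and two ring double bonds. With labels the reaction is `N#C[C:9]#[N+:6][O-:5].O=C1C=CC(=O)[CH:2]=[C:1]1F>>N#C[C:9]1=[N:6][O:5][C@:1]2(F)C(=O)C=CC(=O)[C@H:2]12`. In the chain, C9 carries a cyano group and is triply bonded to N6, which bears the formal positive charge; O5 sits on N6 and bears the negative one. In the ring partner, C1 carries the fluorine and C2 a hydrogen, and each of the two is flanked by a carbonyl carbon. The other ring double bond has hydrogens only and takes no part.

The product `N#C[C:9]1=[N:6][O:5][C@:1]2(F)C(=O)C=CC(=O)[C@H:2]12` tells which bonds must change. C9-C2 forms and O5-C1 forms, so a new ring of five atoms is fused onto the six-membered one. C9-N6 drops to a double bond, and C2-C1 drops to a single bond. The fluorine stays on C1, now next to O5, and the cyano group stays on C9. The reacting atoms at the saddle point likewise make up a ring of five.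

The drawing leaves several things open. How high is the barrier? Where on the path does the transition state lie? Do the carbon-carbon and the carbon-oxygen bond change together, or one after the other?

Two conventions are needed for what comes next. For the bonds, by bond order is meant the Wiberg bond order in the IAO basis, by charge the IAO charge. For the energies, what follows is electronic energy at B3LYP-D3(BJ)/def2-SVP in the gas phase wherever nothing else is named, with each barrier counted from the complex of the two partners.

The walk from the reactant end begins close below the top, and the things to look at there are the two gaps that have to close, one at the cyano-bearing carbon and one at the fluorine-bearing carbon. In the calculation, at 24% of the stretch of the path in which the bonds change the electronic energy at B3LYP-D3(BJ)/def2-SVP in the gas phase is 14.9 kcal/mol above the complex of the two partners, with C9-C2 at 2.21 Å (bond order 0.25), O5-C1 at 2.38 Å (0.15). As for the position of the saddle point itself, the transition state comes at 28% of the stretch of the path in which the bonds change. The top of the profile corresponds to a 15.1 kcal/mol barrier in electronic energy above the complex of the two partners at B3LYP-D3(BJ)/def2-SVP in the gas phase. A single-point energy on the same geometry yields a 17.0 kcal/mol barrier in electronic energy above the complex of the two partners at ωB97M-V/def2-TZVP//B3LYP-D3(BJ)/def2-SVP in the gas phase.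

Beyond the top, the same two contacts remain the quantities to watch, now on the product side of the profile, where the question is how each stands against a finished single bond. The computed path shows that at 77% of the stretch of the path in which the bonds change the electronic energy at B3LYP-D3(BJ)/def2-SVP in the gas phase is 11.4 kcal/mol below the complex of the two partners, with C9-C2 at 1.58 Å (bond order 0.90), O5-C1 at 1.87 Å (0.61).

There remains the matter of sequence, which a single point of the path does not decide and which rests on the whole course of the two bond orders. A marker for each bond is available: C9-C2 reaches half of its change at 39% of the stretch of the path in which the bonds change, and O5-C1 reaches half of its change at 61% of that stretch. On the sequence as a whole, along the path C9-C2 changes before O5-C1.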